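I start from the drawing, `N[C:1](=O)[CH2:8][C@H:6]1C[O:2]1`. C1 is a carbonyl carbon. It carries an amino group and a doubly bonded oxygen, and its remaining bond goes to the methylene carbon C8. C8 is joined to C6, a ring carbon of the epoxide. O2 is the ring oxygen, bonded to C6 and to the other ring carbon, a methylene.

Now the product, `N[C:1](=O)[O:2]C[CH:6]=[CH2:8]`. O2 sits on C1 there, so C1-O2 forms. C8 is no longer attached to the carbonyl carbon, so C1-C8 breaks. The epoxide is opened, so C6-O2 breaks. C8-C6 rises to a double bond. O2 keeps its bond to the ring methylene. The whole carbamoyl group has moved from carbon to oxygen.

At the saddle point the reacting atoms C1, O2, C6 and C8 form a ring of four atoms. I commit to that as one step.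

Before any energy I fix the convention: energies are given in electronic energy at B3LYP-D3(BJ)/def2-SVP in the gas phase, unless something else is named, and a barrier is counted from the minimum at the reactant end of the path.

How high is the saddle point where the geometry was found? The optimised structures yield a 59.8 kcal/mol barrier in electronic energy above the minimum at the reactant end of the path at B3LYP-D3(BJ)/def2-SVP in the gas phase. Where does the product end lie? For it I note a reaction energy of -17.6 kcal/mol in electronic energy between the minima at the two ends of the path at B3LYP-D3(BJ)/def2-SVP in the gas phase.

What does the number become at other levels, as single points on the same optimised structures? I begin by leaving out the dispersion term. That leaves a 60.9 kcal/mol barrier in electronic energy above the minimum at the reactant end of the path at B3LYP/def2-SVP//B3LYP-D3(BJ)/def2-SVP in the gas phase. On the term itself, at B3LYP-D3(BJ)/def2-SVP, in electronic energy, the D3(BJ) dispersion term lowers the barrier, counted from the minimum at the reactant end of the path, by 1.1 kcal/mol.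

Next level in line. The single points return a 67.9 kcal/mol barrier in electronic energy above the minimum at the reactant end of the path at M06-2X/def2-TZVP//B3LYP-D3(BJ)/def2-SVP in the gas phase. Set against the geometry's own level, in electronic energy in the gas phase, the change from B3LYP-D3(BJ)/def2-SVP to M06-2X/def2-TZVP//B3LYP-D3(BJ)/def2-SVP raises the barrier, counted from the minimum at the reactant end of the path, by 8.0 kcal/mol. The product end comes with a reaction energy of -14.7 kcal/mol in electronic energy between the minima at the two ends of the path at M06-2X/def2-TZVP//B3LYP-D3(BJ)/def2-SVP in the gas phase.

One level remains. Here I find a 63.7 kcal/mol barrier in electronic energy above the minimum at the reactant end of the path at ωB97M-V/def2-TZVP//B3LYP-D3(BJ)/def2-SVP in the gas phase, with a reaction energy of -15.3 kcal/mol in electronic energy between the minima at the two ends of the path at ωB97M-V/def2-TZVP//B3LYP-D3(BJ)/def2-SVP in the gas phase. As for the shift, in electronic energy in the gas phase, the change from B3LYP-D3(BJ)/def2-SVP to ωB97M-V/def2-TZVP//B3LYP-D3(BJ)/def2-SVP raises the barrier, counted from the minimum at the reactant end of the path, by 3.8 kcal/mol.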